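`c1ccc([C@H:1]([CH:8]=[CH2:2])[O:9][C:4]#[N:6])cc1`

Ring of six atoms to hold in mind: C1, C8, C2, N6, C4, O9, and back to C1. Every bond that changes in this step lies on that ring. Five of its links are bonds in the reactant, and the sixth is a gap between N6 and C2.

The reactant is `c1ccc([C@H:1]([CH:8]=[CH2:2])[O:9][C:4]#[N:6])cc1`, a cyanate. C1 is a stereocentre and carries a hydrogen, a phenyl ring, the oxygen O9 and a vinyl group. That vinyl group is C8, with one hydrogen, double-bonded to C2, a methylene end. O9 links C1 to the cyano group, whose carbon is C4 and whose nitrogen N6 stands at the open end of the chain. The phenyl ring is the one substituent on the reacting atoms.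

What happens on the ring: the new bond N6-C2 forms and O9-C1 breaks in the same step. C4-O9 rises to a double bond and C1-C8 rises to a double bond, while C8-C2 drops to a single bond. N6-C4, triple in the reactant, is a double bond in the product.

The product is `c1ccc(/[CH:1]=[CH:8]\[CH2:2][N:6]=[C:4]=[O:9])cc1`, an isocyanate and an isomer of the reactant, since no atom leaves. C4 now stands between N6 and O9, with a double bond to each, and O9 is the terminal atom. C2 is a methylene group holding N6. C1 keeps its hydrogen and the phenyl ring, but it is now an alkene carbon and the stereocentre is gone. As drawn, the phenyl ring and C2 stand on the same side of the C1-C8 double bond.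

This reaction's class has a card, which rests on 48 reactions of our own computing; each is, as drawn, a [3,3]-sigmatropic rearrangement of an allylic cyanate or thiocyanate to an isocyanate or isothiocyanate, and has a path that joins its two ends; all of them are computed here along the path that forms the new stereogenic double bond in the (Z) form, and start from an allyl cyanate or allyl thiocyanate. Energies are electronic energies at ωB97M-V/def2-TZVP//B3LYP-D3(BJ)/def2-SVP in the gas phase; a barrier counts from the minimum at the reactant end of the path. The card's barriers have a median of 17.6 kcal/mol; eight of ten lie between 14.2 kcal/mol and 19.8 kcal/mol. How far such an estimate carries, the members show: left out in turn and given the median of the others, they are missed by 2.0 kcal/mol on the mean; for 67% of them the estimate lies within two kcal/mol. Made without this reaction, the estimate is 17.6 kcal/mol. The barrier from the calculation itself is 16.3 kcal/mol. That lies inside the span of the card's middle eight tenths. At 1.3 kcal/mol too high, the estimate's miss is smaller than the card's mean error of 2.0 kcal/mol. At the saddle point, N6-C2: between 2.40 Å and 2.65 Å in eight of ten of the card's reactions, 2.56 Å by the card's estimate, 2.58 Å in the calculation; O9-C1: between 1.97 Å and 2.13 Å in eight of ten of the card's reactions, 2.04 Å by the card's estimate, 2.05 Å in the calculation. As judged by how far its bonds have changed, the saddle point is early.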